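`F/[CH:2]=[CH:1]/[CH:7]=[CH2:9].O=C/[CH:5]=[CH:6]/Cl>>O=C[C@H:5]1[CH2:9][CH:7]=[CH:1][C@@H:2](F)[C@@H:6]1Cl`

`F/[CH:2]=[CH:1]/[CH:7]=[CH2:9].CC/[CH:6]=[CH:5]/C=O>>CC[C@@H:6]1[C@@H:2](F)[CH:1]=[CH:7][CH2:9][C@H:5]1C=O`

Taken from left to right as drawn, the one reaction is a Diels-Alder reaction and so is the other.

Both reactions have the same diene on the left-hand side, a chain of four carbon atoms, C2, C1, C7 and C9, with fluorine on C2 and double bonds at C1-C2 and C9-C7. Its partner in both is an alkene with the double bond C5-C6 and a formyl group on C5. The right-hand side of each reaction is one molecule, a ring of six carbon atoms in the sequence C5, C9, C7, C1, C2, C6, with the formyl group still on C5 and the fluorine still on C2. Two new bonds stand in that ring, C9-C5 and C2-C6. C5-C6, C1-C2 and C9-C7 each drop to a single bond, and C7-C1 rises to a double bond. The one group changed is the substituent on C6: a chlorine atom in the chloro member, an ethyl group in the ethyl member. On the left-hand side that group sits on C6, a carbon of the double bond C5-C6; on the right-hand side it sits on the ring carbon C6, an atom of the new bond C2-C6, next to C5.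

Only the level changes; the reaction energies stay electronic and in the gas phase; right-hand side less left-hand side, taken between the separate, relaxed molecules of the two sides: that is either member's reaction energy; the structures of reactants and products were optimised once, at B3LYP-D3(BJ)/def2-SVP, and both levels use them; lower means more negative or less positive, and a lower member is named only where the two differ by more than 1.0 kcal/mol.

The chloro member has a reaction energy of -44.2 kcal/mol at M06-2X/def2-TZVP, the ethyl member one of -41.3 kcal/mol; the chloro member's reaction energy is the lower of the two, by 2.9 kcal/mol.

At ωB97M-V/def2-TZVP the chloro member shows a reaction energy of -46.8 kcal/mol, the ethyl member one of -43.9 kcal/mol; the two differ by 2.9 kcal/mol, with the chloro member the lower.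

Subtracting the chloro member's reaction energy from the ethyl member's gives the energy of a formal exchange: the ethyl member's reaction forwards, the chloro member's backwards.

Putting ωB97M-V/def2-TZVP in place of M06-2X/def2-TZVP shifts the chloro member's reaction energy by -2.6 kcal/mol and the ethyl member's by -2.6 kcal/mol: the difference stays at +2.9 kcal/mol, the same to the tenth.

For 3,579 pairs from 3,823 reactions of the class, the median sizes are 2.6 kcal/mol for the shift of a reaction energy and 0.2 kcal/mol for the change of a difference; in eight pairs out of ten the change stays at 0.4 kcal/mol or less; a lower member is named at M06-2X/def2-TZVP in 2,149 pairs; at ωB97M-V/def2-TZVP that member stays lower in 2,058, gives way in none, and the call is too close in 91; that count includes this pair.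

In the case of one more pair from this class, estimate the difference at ωB97M-V/def2-TZVP by the one at M06-2X/def2-TZVP; eight times out of ten the two lie within 0.4 kcal/mol; the lower member stays the lower in 2,058 of 2,149 pairs that can be ranked; for a single reaction energy the median shift is 2.6 kcal/mol, two times the difference's 0.2 kcal/mol or more; the 0.4 kcal/mol reflects how the differences scatter, not how accurate either level is.

The rule holds exactly here: the difference is the same to the tenth at both settings; at M06-2X/def2-TZVP as at ωB97M-V/def2-TZVP, the lower reaction energy belongs to the chloro member.

How often such an estimate holds was counted on some computed cases of the class; for further cases it may hold less often.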